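Student: In `C=[C:6]=[C:1](N)[C@@H:9](N)[O:2]C>>C=[C:6]([O:2]C)/[C:1](N)=[CH:9]\N`, how does the methoxy group get from one carbon to the other, and how high is the barrier?

Tutor: Begin with what the drawing shows. The reactant `C=[C:6]=[C:1](N)[C@@H:9](N)[O:2]C` has an allene whose central carbon is C6, bonded on one side to a terminal methylene group and on the other to C1. C1 carries an amino group and is bonded to C9. C9 is a saturated carbon that bears one hydrogen, a second amino group and the methoxy oxygen O2. In the product `C=[C:6]([O:2]C)/[C:1](N)=[CH:9]\N` the methoxy group sits on C6, and the methylene double bond at C6 is drawn as it was in the reactant.

Now list the changes. C9-O2 breaks. C6-O2 forms. C1-C9 rises to a double bond, and C6-C1 drops to a single bond. The four reacting atoms O2, C9, C1 and C6 make up a ring of four atoms at the transition state, with the oxygen attached to both outer carbons of the three-carbon unit.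

What would one guess from the structures alone? A forecaster who saw no number reasoned that the breaking of the bond at C9 would build positive charge on that carbon. It reasoned that the amino nitrogen on C9 and the three-carbon fragment would share this charge, and that the amino group on C1 would feed further electron density in. The forecaster thought that the oxygen would keep a lone pair directed at C6, so that the new bond should need little distortion. The forecaster judged that the four-membered arrangement and the absence of any surrounding medium would keep the barrier from being small. The forecaster expected the breaking bond to be further along than the forming one, since it thought heterolysis at C9 would be easy. It expected the forming contact to be the longer of the two distances.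

Turn to the saddle point and ask how long the two carbon-oxygen distances are. The calculation gives this: C9-O2 at the transition state, 2.12 Å, is longer than C6-O2, 1.99 Å. The forecaster's guess that the forming contact would be the longer of the two does not hold. On the breaking bond, the blind forecast of 2.00 Å for C9-O2 at the transition state came out 0.12 Å too short, which counts as a hit. On the forming bond, the forecast of 2.10 Å for C6-O2 came out 0.11 Å too long, which counts as a hit.

Distances alone do not say how far a bond has changed, and for that a convention is needed: by bond order is meant the Wiberg bond order in the IAO basis, by charge the IAO charge, at B3LYP-D3(BJ)/def2-SVP on the data set's geometries. The calculation finds C9-O2 with a bond order of 0.33 at the transition state and C6-O2 with a bond order of 0.38. On how far each has come: C9-O2 stands at 67% of its change in bond order, and C6-O2 stands at 37% of its change in bond order. On the two changing bonds: the blind forecast that C9-O2 would be further along than C6-O2 at the transition state holds: at the transition state, C6-O2 is less advanced than C9-O2. For the pair as a whole, the two forming and breaking bonds have made 52% of their change in bond order on average at the transition state, and the saddle point is central. The carbon skeleton has C1-C9 with a bond order of 1.13 at the transition state and C6-C1 with a bond order of 1.54.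

Where does the charge sit in this ring? The calculation puts -0.52 e on O2, beside 0.14 e on C9 and 0.12 e on C6.

Only now the energies, and a word on how they are counted: what follows is electronic energy at B3LYP-D3/TZVP in the gas phase wherever nothing else is named, with each barrier counted from the reactant as the data set optimised it on its own. The RGD1 data set reports no path followed from this saddle point at a DFT level; it assigned the saddle point to this reaction with a trained classifier; the energies, at B3LYP-D3/TZVP, are the set's own, and the bond orders and charges are ours, at B3LYP-D3(BJ)/def2-SVP on the set's geometries. The data set lists this step in the opposite direction: the side told here as the reactant is the one that it lists as the product, and the barrier told here is counted from the data set's own energies of the saddle point and of that side.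

How high is the climb? The calculation gives a barrier in electronic energy at B3LYP-D3/TZVP in the gas phase (above the reactant as the data set optimised it on its own) that comes to 54.5 kcal/mol. On the height of the barrier, the blind forecast of 30.0 kcal/mol for the barrier in electronic energy at B3LYP-D3/TZVP in the gas phase (above the reactant as the data set optimised it on its own) came out 24.5 kcal/mol too low.

How do the two sides compare? The calculation gives a reaction energy in electronic energy at B3LYP-D3/TZVP in the gas phase (between the molecules of the two sides, each as the data set optimised it on its own) that comes to -16.6 kcal/mol. For the way back, the calculation gives a reverse barrier in electronic energy at B3LYP-D3/TZVP in the gas phase (above the product as the data set optimised it on its own) that comes to 71.1 kcal/mol.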